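Reaction as drawn: `c1(OCC#Cc2c3c(ncnc3N)n(n2)[C@H]2CC[C@@H](NC([CH:4]=[CH2:3])=O)CC2)ccccc1.C1CC([C:1]#[N+:5][O-:6])CCC1>>C(N[C@H]1CC[C@H](CC1)n1nc(c2c(N)ncnc21)C#CCOc1ccccc1)(=O)[C@H:4]1[O:6][N:5]=[C:1](C2CCCCC2)[CH2:3]1`. On the left, the substrate has a fused ring system bearing an amino group and an alkyne that runs on to a phenoxy group. A cyclohexane ring links that system to the amide nitrogen. The amide carbonyl carries the vinyl group, with C4 next to the carbonyl and C3 as the terminal methylene. In the cyclohexyl nitrile oxide, C1 carries the cyclohexyl ring and is triple-bonded to N5, which bears a formal plus charge. O6 sits on N5 and bears the formal minus charge. On the right, the product has a new five-membered ring holding an oxygen and a nitrogen next to each other. C3-C1 and C4-O6 are new in the product. C3-C4 becomes single. C1-N5 is drawn triple on the left and double on the right. In kind, the step is a cycloaddition of a nitrile oxide to a terminal alkene.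

The forecaster was shown the drawings, the changing bonds, the method and the questions, but no number. The forecaster expected C1 to attack C3, an open terminal carbon with a large orbital coefficient. It reasoned that carbon-carbon bond formation would run ahead of carbon-oxygen bond formation. It thought the oxygen end would bond more weakly at long range. It thought C4 would be harder to approach than C3. The forecaster concluded that C4-O6 would be the longer of the forming bonds at the saddle point. For the barrier, the forecaster argued that the nitrile oxide would be a high-energy dipole with a modest intrinsic barrier. It reasoned that the cost would come mostly from bending the dipole at C1 and distorting the alkene. It expected orbital interaction to repay part of that cost. It thought the conjugating amide would offer slight activation. It thought the cyclohexyl group would have a small effect. It reasoned that noncovalent contact with the large substrate in the gas phase should lower the value a little further.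

Now the calculation. The origin of both geometries and energies is OrbMol v2, a neural network potential. The potential aims to copy ωB97M-V with def2-TZVPD. Energies and geometries both include a correction from a small network trained on related steps at the potential's target DFT level. The scale is gas-phase electronic energy, from the isolated molecules. GFN2-xTB gave both the charges and the Wiberg bond orders.

How high is the step? The calculation finds a barrier of 5.8 kcal/mol; the blind guess of 10.0 kcal/mol for the barrier turned out 4.2 kcal/mol too high. Comparing the two sides, there is an energy change of -54.6 kcal/mol between the separate, relaxed molecules of both sides. A single initial conformer underlies the barrier.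

Now the saddle point itself. Of the bonds present in the reactants, it shows C3-C4 with a bond order of 1.66 at the transition state, C1-N5 with a bond order of 2.10 and N5-O6 with a bond order of 1.35. For the new bonds, the same structure has C3-C1 with a bond order of 0.28 and C4-O6 with a bond order of 0.18.

On to the lengths. The computed structure shows a C3-C1 distance of 2.16 Å at the saddle; the forecast of 2.22 Å for C3-C1 came out 0.06 Å too long. Next comes C3-C1 at 1.50 Å at the path's end. The carbon-oxygen bond shows C4-O6 at 1.44 Å at the path's product end. The saddle point gives C4-O6 of length 2.28 Å at the saddle; the forecast of 2.45 Å for C4-O6 lay 0.17 Å too long.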